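How do I read this step from its structures, and what becomes of its barrier?

Take the groups on the reacting atoms first, in `CC/[N:9]=[C:3](\C)[N:1](CC#N)[C:4](C)=O>>CC[N:9](/[C:3](C)=[N:1]/CC#N)[C:4](C)=O`. The step drawn here, read from left to right, is a 1,3-shift of an acyl group between the two nitrogens of an amidine.

The reactant is `CC/[N:9]=[C:3](\C)[N:1](CC#N)[C:4](C)=O`, and its reacting atoms are N1, C3, N9 and C4. N1 is drawn with three single bonds: one to C3, one to the methylene carbon of a cyanomethyl group, and one to C4. C4 is the carbonyl carbon of an acetyl group, and it carries a methyl group beside its oxygen. C3 is the amidine carbon, bonded to N1 and N9, and it carries a methyl group of its own. N9 is joined to C3 by a double bond, and its other neighbour is the methylene carbon of an ethyl group.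

In the step, C4-N1 breaks and C4-N9 forms, so C4 passes from N1 to N9. N1-C3 rises to a double bond, and C3-N9 drops to a single bond. In the product `CC[N:9]([C:4](C)=O)/[C:3](C)=[N:1]/CC#N`, N1 has two neighbours, C3 and the cyanomethyl group, while N9 has three: C3, C4 and the ethyl group.

Every barrier is taken from the reactant at its lowest located minimum; the geometries are those optimised in the gas phase, and a solvent model enters by single-point energies on them; barriers are told in electronic energy, at B3LYP-D3(BJ)/def2-SVP. This step's barrier is 30.2 kcal/mol in the gas phase and 28.2 kcal/mol in a conductor-like polarizable continuum model of toluene, a shift of -2.0 kcal/mol with the change of medium. Across the 86 steps counted in this class, eight of ten shifts lie from -2.0 kcal/mol to -0.4 kcal/mol, around a median of -1.1 kcal/mol; this step, itself counted, lies at the lower edge of that span. Turning to a further step of this class, the estimate of the barrier in the conductor-like model of toluene is the value in the gas phase less 1.1 kcal/mol; the margin on that is 0.9 kcal/mol, the span's greatest distance from the median; no error of a continuum model is in that margin, only the spread of the shift; at 0.9 kcal/mol the margin is over half of the median's 1.1 kcal/mol: the rule says which way the barrier shifts rather than how far. For the step at hand, 30.2 kcal/mol less 1.1 kcal/mol gives 29.1 kcal/mol, while the conductor-like model of toluene gives 28.2 kcal/mol, and that leaves 0.9 kcal/mol, inside the margin; the barrier in the gas phase, left as it is, lies 2.0 kcal/mol from the value computed in the conductor-like model of toluene.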